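`C[C@:3]1(c2cc(F)cc(F)c2)[CH:5]=[CH:7][O:6]1`

C3, the ring carbon bonded to O6, carries a methyl group and an aryl group, a phenyl ring with fluorine at both meta positions, in the reaction `C[C@:3]1(c2cc(F)cc(F)c2)[CH:5]=[CH:7][O:6]1>>C/[C:3](c1cc(F)cc(F)c1)=[CH:5]/[CH:7]=[O:6]`. The step drawn here, read from left to right, is a four-electron ring opening of a 2H-oxete. The reactant is a four-membered ring of C3, C5, C7 and O6, in which O6 links C3 to C7, C5 and C7 each bear one hydrogen and are joined by a double bond, and C3 is a stereocentre with four different neighbours. The product is an open-chain unsaturated aldehyde with C7 as its aldehyde carbon. O6-C3 breaks, and the ring opens. C5-C3 rises to a double bond, C7-C5 drops to a single bond, and O6-C7 rises to a double bond. In the product as drawn, the methyl group on C3 stands trans to C7 and the aryl group stands cis to it. The zero of every barrier is the reactant at its lowest located minimum; the level is B3LYP-D3(BJ)/def2-SVP throughout, and the kind of energy is electronic; no structure was relaxed in a solvent model: each such model acts on the gas-phase geometries as they are. For this step the calculation gives a barrier of 20.2 kcal/mol in a conductor-like polarizable continuum model of acetonitrile and of 20.6 kcal/mol in the SMD (solvation model based on density) continuum model of acetonitrile, and the shift is +0.4 kcal/mol. Across the 318 steps counted in this class, the shift of the barrier has +0.3 kcal/mol as its median and +0.1 kcal/mol to +0.5 kcal/mol as the span of eight in ten; this step, itself counted, lies within that span. Turning to a further step of this class, the class's rule gives that step's barrier in the SMD model of acetonitrile as the one in the conductor-like model of acetonitrile plus 0.3 kcal/mol, the margin being 0.2 kcal/mol, the farthest that the span runs from its median; the margin tells how well the one model's barrier can stand in for the other's, nothing on either model's accuracy; the margin of this class is larger than half of its median shift (0.2 kcal/mol against 0.3 kcal/mol): in eight of ten counted steps the barrier shifts the same way, by +0.1 kcal/mol at one end and +0.5 kcal/mol at the other. For the step at hand, 20.2 kcal/mol plus 0.3 kcal/mol gives 20.5 kcal/mol, beside 20.6 kcal/mol computed in the SMD model of acetonitrile; the two lie 0.1 kcal/mol apart, inside the margin; had nothing been added, 0.4 kcal/mol would lie between the two.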